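`FC(F)[CH2:1][OH:6].CC(=O)OCC/[CH:4]=[N:7]/C`

Which groups sit on the reacting atoms? On the alcohol side, C1 carries the hydroxyl oxygen O6, the hydrogen H1 and a difluoromethyl group. On the imine side, C4 carries a two-carbon chain that ends at the ester group, and N7 carries a methyl group.

The step as drawn is `FC(F)[CH2:1][OH:6].CC(=O)OCC/[CH:4]=[N:7]/C>>FC(F)[CH:1]=[O:6].CC(=O)OCC[CH2:4][NH:7]C`.

As drawn, from left to right, this step is an uncatalysed transfer of two hydrogens from an alcohol to an imine.

The bonds H1-C4 and H6-N7 form. The bonds H1-C1 and O6-H6 break. C1-O6 rises to a double bond, and C4-N7 drops to a single bond.

What would one expect from these structures alone? The forecaster reasoned that one neutral transition state would have to carry the whole redistribution of electrons. The forecaster reasoned that the difluoromethyl group would pull density away from C1 and make H1 less willing to leave as a hydride. The forecaster judged C4 to be only modestly electrophilic because N7 bore a methyl group and no activating group. The forecaster expected the hydride shift to be the difficult part and to govern the barrier.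

For the energy of the whole step, the forecaster reasoned that oxidising the alcohol would cost energy. The forecaster expected the fluorines to make that cost larger than usual. The forecaster reasoned that reducing the imine would release somewhat more energy than that cost, leaving the step mildly downhill.

How high is the barrier, then? The level is ωB97M-V/def2-TZVP//B3LYP-D3(BJ)/def2-SVP in the gas phase, the energies are given in electronic energy and a barrier is counted from the separated molecules, unless something else is named. For the climb to the saddle point the calculation finds a barrier of 28.2 kcal/mol at ωB97M-V/def2-TZVP//B3LYP-D3(BJ)/def2-SVP in the gas phase, in electronic energy, above the separated molecules. The blind forecast of 42.0 kcal/mol for the barrier in electronic energy above the separated molecules at ωB97M-V/def2-TZVP//B3LYP-D3(BJ)/def2-SVP in the gas phase proved 13.8 kcal/mol too high.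

From where else can the climb be counted? The reactant end of the path is a minimum of its own, the complex of the two partners. Counted from there, the path has a barrier of 37.7 kcal/mol at ωB97M-V/def2-TZVP//B3LYP-D3(BJ)/def2-SVP in the gas phase, in electronic energy, above the complex of the two partners. As for the distance between the two zeros, counted from the complex of the two partners the barrier in electronic energy at B3LYP-D3(BJ)/def2-SVP in the gas phase is 15.1 kcal/mol higher than counted from the separated molecules. The depth of the complex is no sharp number here: in a double-zeta basis close partners borrow each other's basis functions, and that lowers both the complex and the transition state by a few kcal/mol against the separated molecules.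

What do other levels give on the same structures? On the geometries optimised at B3LYP-D3(BJ)/def2-SVP, the saddle point's and those of the minima on both sides, the barrier in electronic energy above the separated molecules in the gas phase comes to 16.7 kcal/mol at B3LYP-D3(BJ)/def2-SVP, 22.9 kcal/mol at B3LYP-D3(BJ)/def2-TZVP, 25.3 kcal/mol at ωB97X-D/6-311+G(d,p), 21.2 kcal/mol at ωB97X-D/def2-SVP and 28.2 kcal/mol at ωB97M-V/def2-TZVP. Taking the shifts one at a time, set against B3LYP-D3(BJ)/def2-SVP, B3LYP-D3(BJ)/def2-TZVP//B3LYP-D3(BJ)/def2-SVP raises the barrier, counted from the separated molecules, by 6.2 kcal/mol; both barriers are in electronic energy in the gas phase. Next, set against B3LYP-D3(BJ)/def2-SVP, ωB97X-D/def2-SVP//B3LYP-D3(BJ)/def2-SVP raises the barrier, counted from the separated molecules, by 4.5 kcal/mol; both barriers are in electronic energy in the gas phase. Finally, set against B3LYP-D3(BJ)/def2-SVP, ωB97X-D/6-311+G(d,p)//B3LYP-D3(BJ)/def2-SVP raises the barrier, counted from the separated molecules, by 8.6 kcal/mol; both barriers are in electronic energy in the gas phase.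

Where does the step lead? The two sides have a 3.2 kcal/mol reaction energy at ωB97M-V/def2-TZVP//B3LYP-D3(BJ)/def2-SVP in the gas phase, in electronic energy, between the separate, relaxed molecules of the two sides. The blind forecast of -5.0 kcal/mol for the reaction energy in electronic energy between the separate, relaxed molecules of the two sides at ωB97M-V/def2-TZVP//B3LYP-D3(BJ)/def2-SVP in the gas phase proved 8.2 kcal/mol too low. The path has a 13.0 kcal/mol reaction energy at ωB97M-V/def2-TZVP//B3LYP-D3(BJ)/def2-SVP in the gas phase, in electronic energy, between the minima at the two ends of the path. The same path shows a 13.1 kcal/mol reaction energy at B3LYP-D3(BJ)/def2-SVP in the gas phase, in electronic energy, between the minima at the two ends of the path.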